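Let us read the board from the left: `C[Si](C)(C)C[CH2:3][C:9]Cl>>C[Si](C)(C)C/[CH:3]=[CH:9]/Cl`. C9 carries a chlorine and is otherwise bonded only to C3. C3 carries two hydrogens, H3 among them, and a methylene group, and that methylene group bears the trimethylsilyl group. So the silicon stands two bonds away from C3, and the chlorine stands on C9 itself, on both sides of the arrow.

As drawn, from left to right, this step is a 1,2-shift of hydrogen in a singlet carbene.

Now we count what has to change. H3-C3 breaks and H3-C9 forms, and C3-C9, drawn single on the left, rises to a double bond on the right. The trimethylsilyl group and its methylene group are drawn alike on both sides, and the chlorine stays on C9.

That leaves several open questions for us. How long are the two bonds to H3 at the transition state? How far has each one come? Where between the two ends of the path does the transition state lie? Which carbon gives up electron density as H3 crosses over? And how high is the climb?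

We begin with the ends of the path. H3 starts on C3, with H3-C3 measuring 1.12 Å at the reactant end of the path, and finishes on C9, with H3-C9 measuring 1.09 Å at the product end of the path. Between them the calculation locates a structure with a single imaginary frequency of 976i cm-1, and this transition state has 1.34 Å for H3-C9 and 1.29 Å for H3-C3 at the transition state. What moves in that mode? H3-C9 makes up 54% of the stretching of the two forming and breaking bonds in the imaginary mode, and H3-C3 makes up 46% of the stretching of the two forming and breaking bonds in the imaginary mode.

To say how far each bond has come, we turn to bond orders. The charges are IAO charges and the bond orders are of Wiberg's kind, in the IAO basis, at B3LYP-D3(BJ)/def2-SVP. The optimised structure has H3-C9 with a bond order of 0.43 at the transition state and H3-C3 with a bond order of 0.47, along with C3-C9 with a bond order of 1.42. H3-C9 has made 42% of its change in bond order, and H3-C3 has made 45% of its change in bond order. On average the two forming and breaking bonds stand at 44% of their change in bond order, and the transition state is central.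

Now the charges, each taken from the reactant end to the transition state. On the carbon giving up the hydrogen, the calculation places -0.25 e on C3 at the reactant end of the path and -0.11 e on C3 at the transition state. On the receiving side stand -0.15 e on C9 at the reactant end of the path and -0.29 e on C9 at the transition state. For the hydrogen in transit we have 0.18 e on H3 at the reactant end of the path and 0.24 e on H3 at the transition state.

That brings us to the energies. The level is ωB97M-V/def2-TZVP//B3LYP-D3(BJ)/def2-SVP in the gas phase and the energies are given in electronic energy, unless something else is named; a barrier is counted from the minimum at the reactant end of the path. The climb comes out as a barrier of 6.3 kcal/mol in electronic energy above the minimum at the reactant end of the path at ωB97M-V/def2-TZVP//B3LYP-D3(BJ)/def2-SVP in the gas phase. The path has a single stage. Where does the step end? The calculation closes it with a reaction energy of -59.6 kcal/mol in electronic energy between the minima at the two ends of the path at ωB97M-V/def2-TZVP//B3LYP-D3(BJ)/def2-SVP in the gas phase.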